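`[N-:8]=[N+:3]=[O:7].CC(=O)OC[C:9]1=[CH:1]CCC1`

C9, one end of the ring double bond, carries the acetoxymethyl side chain, and C1, the other end, carries one hydrogen: `[N-:8]=[N+:3]=[O:7].CC(=O)OC[C:9]1=[CH:1]CCC1>>CC(=O)OC[C@:9]12CCC[C@H:1]1[O:7][N:3]=[N:8]2`. As drawn, from left to right, this step is a 1,3-dipolar cycloaddition of nitrous oxide to an alkene.

The three-atom partner is a chain of N8, N3 and O7, drawn with a double bond between each pair of neighbours, a formal minus charge on N8 and a formal plus charge on N3. O7, at the far end of the chain, carries no formal charge. The other molecule is a cyclopentene: five ring carbons, with C9 and C1 joined by the double bond and three methylene groups completing the ring. C9 has no hydrogen; its neighbours are C1, a ring methylene group and the side chain. The side chain runs from C9 through a methylene carbon to the ester oxygen and on to the acetyl group, and none of its bonds changes in this step. C1 has as neighbours its hydrogen, C9 and a ring methylene group.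

Two bonds form. O7-C1 is a new bond, joining the oxygen end of the chain to the alkene carbon that bears hydrogen. N8-C9 is a new bond, joining the nitrogen end to the alkene carbon that bears the side chain. C1-C9 drops to a single bond, and O7-N3 drops to a single bond. The product has a new five-membered ring of oxygen, two nitrogens and two carbons, fused to the carbocycle, and the formal charges are gone. C9 and C1 are drawn as defined stereocentres, C9 bearing N8 and C1 bearing O7.

On geometries from B3LYP-D3(BJ)/def2-SVP throughout: electronic energies in the gas phase, with barriers from the separated molecules. +4.1 kcal/mol: by so much this step's barrier moves from B3LYP-D3(BJ)/def2-SVP, 19.6 kcal/mol, to B3LYP-D3(BJ)/def2-TZVP, 23.7 kcal/mol. The class's own record, 77 steps computed alike: a median move of +3.5 kcal/mol, eight of ten from +3.0 kcal/mol to +4.1 kcal/mol: this step lies at the upper edge of that span. A next step of this class computed alike: its barrier at B3LYP-D3(BJ)/def2-SVP plus the class's median, give or take 0.6 kcal/mol, is what to expect at B3LYP-D3(BJ)/def2-TZVP: it held in eight of ten or more of these steps. For this step the sum is 23.1 kcal/mol and the barrier at B3LYP-D3(BJ)/def2-TZVP 23.7 kcal/mol: 0.6 kcal/mol apart, within the allowance; taken as it is, the barrier at B3LYP-D3(BJ)/def2-SVP misses that at B3LYP-D3(BJ)/def2-TZVP by 4.1 kcal/mol; this step is itself among the 77 steps counted.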